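In the reaction drawn as `Br[C:1]#[N+:4][O-:8].CO/[CH:7]=[CH:5]/[N+](=O)[O-]>>CO[C@@H:7]1[O:8][N:4]=[C:1](Br)[C@H:5]1[N+](=O)[O-]`, each reacting carbon carries a group that can be named at once: bromine on C1, a nitro group on C5 and a methoxy group on C7. One partner, `[O-:8][N+:4]#[C:1]Br`, is a nitrile oxide: C1 is triple-bonded to N4, and N4 is singly bonded to O8, with a formal positive charge on N4 and a formal negative charge on O8. The other partner, `CO/[CH:7]=[CH:5]/[N+](=O)[O-]`, is an alkene in which C5 and C7 share a double bond. Each of these two carbons bears one hydrogen, and the methoxy and nitro groups are drawn on opposite sides of the double bond.

Across the arrow, `CO[C@@H:7]1[O:8][N:4]=[C:1](Br)[C@H:5]1[N+](=O)[O-]` contains a five-membered ring made up of C1, N4, O8, C7 and C5. Two bonds form, C1-C5 and O8-C7, and the drawing fixes the orientation: the carbon end of the nitrile oxide meets the nitro-bearing carbon, and its oxygen end meets the methoxy-bearing carbon. C1-N4 drops to a double bond, and C5-C7 drops to a single bond. The formal charges on N4 and O8 are absent from the drawn product. In the ring, C1 keeps its bromine and stands between C5 and N4, while C7 stands between O8 and C5 and carries two oxygens, the ring oxygen and that of the methoxy group. The product is drawn with a defined configuration at both C5 and C7.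

Each number in a solvent rests on single points at the gas-phase geometries, in electronic energy at B3LYP-D3(BJ)/def2-SVP, and is set against the gas phase; the barrier is counted from the complex of the two partners; up to 0.5 kcal/mol counts as about the same. At the saddle point the reacting atoms form a ring of five atoms. The calculation gives a barrier of 12.3 kcal/mol in the gas phase for this step. In the conductor-like model acetonitrile lowers the barrier by 0.3 kcal/mol and toluene lowers it by 0.1 kcal/mol: both count as about the same as in the gas phase. In SMD acetonitrile lowers the barrier by 0.9 kcal/mol and toluene lowers it by 0.2 kcal/mol: the second counts as about the same as in the gas phase. The two continuum models part most for acetonitrile: SMD gives a barrier 0.6 kcal/mol lower than the conductor-like model. The nitro group on C5 is drawn unchanged on both sides of the arrow. The charges are IAO charges. The labelled atoms are C1, N4 and O8 of the nitrile oxide and C5 and C7 of the alkene, and the bonds that change at them as drawn are C1-C5 and O8-C7, which form, C1-N4, which drops to a double bond, and C5-C7, which drops to a single bond. The labelled atoms bear 0.21 e less charge, whatever its sign, at the transition state than at the reactant end of the path. Take 100 steps computed alike whose labelled atoms bear over 0.10 e less charge, signs aside, at the transition state: acetonitrile in the conductor-like model lowers the barrier in 31 of them, leaves it about the same in 35 and raises it in 34; this step is among the 35 with about the same barrier; in SMD acetonitrile lowers this step's barrier.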